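Let us put on the board what the forecaster could see, and what it could not. It had the two drawn structures, the list of bonds that change, and the question; it had no number from any calculation. The reactant is `C[CH:2]1[CH2:5][C:7]1(C(N)=O)[C:1](=O)O`, a three-membered ring of C2, C5 and C7. C2 carries a methyl group. C7 carries both an amide group and the carboxyl group, whose carbon is C1. The product is `C[CH:2]([C:1](=O)O)[C:7](C(N)=O)=[CH2:5]`. Reading one against the other, the ring bond C2-C5 breaks, the bond C1-C7 breaks, and C2-C1 forms, so the carboxyl group ends up on the carbon that bears the methyl group. C7-C5 rises to a double bond, with C5 as the terminal methylene end.

The forecaster pictured the carboxyl carbon bridging its old and its new partner at stretched distances. It reasoned that the forming bond would therefore still be long at the top of the path. The ring bond was expected to be stretched somewhat beyond that, since the forecaster thought its cleavage should already have gone some way once the bridge exists. On the energy, the forecaster argued that a neutral closed-shell shift of a carbonyl carbon across a breaking carbon-carbon bond should be intrinsically difficult, with a great deal of reorganisation packed into one step. The forecaster judged that a symmetric-looking bridge should put the transition state in the middle of the path.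

Now we turn to the optimised saddle point, where the reacting atoms form a ring of four atoms. We start with the migrating carbon and its new partner, and the structure has C2-C1 at 1.54 Å at the transition state. For this distance, the forecast of 2.05 Å for C2-C1 is 0.51 Å longer than the calculated value. For reference, the finished bond is C2-C1 at 1.52 Å at the product end of the path. The old anchor of the carboxyl group comes next on the board: the path starts with C1-C7 at 1.49 Å at the reactant end of the path, and the saddle point shows C1-C7 at 1.60 Å at the transition state. Then the ring bond, which begins as C2-C5 at 1.48 Å at the reactant end of the path and is found as C2-C5 at 2.15 Å at the transition state. The forecast of 2.15 Å for C2-C5 is exactly the calculated value and counts as a hit.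

Lengths alone tell us only so much about how far each bond has come, and for that we need one convention: by bond order is meant the Wiberg bond order in the IAO basis, by charge the IAO charge, at B3LYP-D3(BJ)/def2-SVP. In these terms, C2-C1 has covered 89% of the way to its product bond order at the transition state. For the ring bond, C2-C5 has covered 64% of the way to its product bond order, and for the old anchor, C1-C7 has covered 25% of the way to its product bond order. The bond between C7 and C5 shows a bond order of 1.45 for C7-C5. Averaged, the three forming and breaking bonds have made 59% of their change in bond order on average. On where the saddle point lies, the blind forecast that the transition state would be central holds: this is a central transition state.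

That leaves the height of the climb, and again a convention before we write anything down: what follows is electronic energy at ωB97M-V/def2-TZVP on geometries from B3LYP-D3(BJ)/def2-SVP in the gas phase wherever nothing else is named, with each barrier counted from the minimum at the reactant end of the path. The two ends of the path are separated by a reaction energy of 1.4 kcal/mol in electronic energy between the minima at the two ends of the path at ωB97M-V/def2-TZVP//B3LYP-D3(BJ)/def2-SVP in the gas phase. Between them the calculation places an 81.1 kcal/mol barrier in electronic energy above the minimum at the reactant end of the path at ωB97M-V/def2-TZVP//B3LYP-D3(BJ)/def2-SVP in the gas phase. Set beside that value, the blind forecast of 62.0 kcal/mol for the barrier in electronic energy above the minimum at the reactant end of the path at ωB97M-V/def2-TZVP//B3LYP-D3(BJ)/def2-SVP in the gas phase lies 19.1 kcal/mol under the calculated value.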